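`[Pd+:4]<-1([C@H:6](C(=O)OC)[CH2:3]c2nc(OC)c(nc2)NS(=O)(c2cscc2)=O)<-[P:5](C)(C)CC[P:1]1(C)C`

Look first at what sits next to the metal. Pd4 carries P1 and P5, each with its pair of methyl groups, and the carbon C6, which holds a methyl ester and a hydrogen. Beside C6 stands C3, which holds H3, a second hydrogen and a pyrazine ring. Further out, that ring bears a methoxy group on one carbon and, on the neighbouring carbon, a sulfonamide nitrogen with its hydrogen. The sulfur of that group holds a pair of oxygens and a thiophene ring, attached through the ring carbon beta to the thiophene sulfur. Here is the step, from start to end: `[Pd+:4]<-1([C@H:6](C(=O)OC)[CH2:3]c2nc(OC)c(nc2)NS(=O)(c2cscc2)=O)<-[P:5](C)(C)CC[P:1]1(C)C>>[PdH+:4]<-1<-2(<-[P:5](CC[P:1]2(C)C)(C)C)<-[CH:6](C(=O)OC)=[CH:3]1c1cnc(c(OC)n1)NS(c1ccsc1)(=O)=O`. In the end structure the ester still sits on C6 and the pyrazine ring on C3, and both phosphorus atoms remain on Pd4.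

What kind of step is this? The step is the loss of a beta hydrogen from a cationic palladium alkyl to the metal. What holds the metal? In the starting complex Pd4 bears bis(dimethylphosphino)ethane. Both geometries and energies were obtained with the neural network potential OrbMol v2. Which atoms move? As drawn, Pd4-H3 forms, and C3-H3 breaks; C3 joins Pd4 as part of the bound alkene. What does the picture keep from you? The drawing omits it, but at the start H3 and C3 are already held by Pd4, an agostic contact. How do the groups on the metal face each other? On Pd4, C6 lies opposite P1 at the start and the former H3 opposite P5 at the end; rearranged forms were not examined. Which way does the alkene lie? The bound alkene ends with its two groups on opposite sides of the double bond. And what about charge? The system bears one positive charge, with no counterion.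

Now take the three points in turn, and keep your eye on H3. C3-H3 is 1.18 Å in the first minimum and 1.68 Å in the transition structure, and Pd4-H3 is 1.59 Å at the saddle point and 1.58 Å in the second minimum. What does the metal do with the carbon H3 leaves? Pd4-C3 moves from 2.33 Å in the first minimum to 2.27 Å at the transition state. Does the other carbon follow? Pd4-C6 comes to 2.16 Å at the saddle, against 2.05 Å in the first minimum and 2.33 Å in the second minimum. And the bond between them? C6-C3 comes to 1.41 Å in the transition structure, against 1.50 Å in the first minimum and 1.36 Å in the second minimum. What about the phosphorus atoms? Pd4-P5 reads 2.32 Å in the transition structure, against 2.25 Å in the first minimum and 2.35 Å in the second minimum, and Pd4-P1 is 2.33 Å in the first minimum, 2.27 Å at the saddle and 2.23 Å in the second minimum.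

What do the energies say? OrbMol v2 imitates ωB97M-V/def2-TZVPD, and a small network taught at that level on similar steps corrected the electronic energies. Zero-point energy is not part of the electronic energies, while a hydrogen moves in this step. Gas-phase electronic energy is meant, counted from the starting minimum. From there the path crosses a barrier that comes to 4.3 kcal/mol. One starting conformer lies behind the barrier. And the far side? End minus start comes to -0.8 kcal/mol, and the two count as level. Where does that leave you? This is one step of the cycle, from a complex treated as formed.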